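The question is which bonds change in `COC(=O)C[S:8][O:2][CH2:6][C:9]#[C:3]C(F)(F)F>>COC(=O)C[S@@:8](=[O:2])[C:3](C(F)(F)F)=[C:9]=[CH2:6]`, and what margin a further step of its class needs. The bond C3-S8 has to be made and the bond C6-O2 has to be broken. As drawn, from left to right, this step is a [2,3]-sigmatropic rearrangement of a propargylic sulfenate to an allenyl sulfoxide. The reactant is a sulfenate in which S8 has two neighbours: O2 and the methylene carbon of a methoxycarbonylmethyl group. O2 is bonded in turn to C6, a methylene carbon that carries two hydrogens and is attached to C9. C9 is joined to C3 by a triple bond, and C3 bears a trifluoromethyl group. The product is an allene with a sulfoxide sulfur on one end, and S8 is drawn there with a defined configuration. S8 has three neighbours in the product: O2, the methylene carbon of its ester arm, and C3. O2-S8 rises to a double bond, and O2 has no other partner. C3-C9 drops to a double bond, and C9-C6 rises to a double bond. C9 carries these two double bonds and no other group. C6 is the terminal methylene of the allene. At the opposite end, C3 bears S8 and the trifluoromethyl group. The comparison is of electronic energies in the gas phase; the two levels differ in how the energy is computed, not in the structures: the geometries are those of B3LYP-D3(BJ)/def2-SVP; each reaction energy is taken between the reactant and the product, each at its lowest located minimum. At B3LYP-D3(BJ)/def2-SVP this step's reaction energy is 2.7 kcal/mol; at ωB97M-V/def2-TZVP it is -5.6 kcal/mol; the shift is -8.3 kcal/mol; the two levels give the reaction energy opposite signs. Among the 89 steps counted for this class, shifts run from -9.2 kcal/mol to -6.7 kcal/mol in eight cases of ten, with a median of -7.8 kcal/mol; among those counted, this step lies inside that span. Given a further step of the class, take 7.8 kcal/mol off the value at B3LYP-D3(BJ)/def2-SVP, and the result estimates that step's reaction energy at ωB97M-V/def2-TZVP, usually to within 1.4 kcal/mol (how far that span reaches from its median); that margin is on the change of level alone. Applied to this step, the rule turns 2.7 kcal/mol into -5.1 kcal/mol (less 7.8 kcal/mol), where ωB97M-V/def2-TZVP gives -5.6 kcal/mol; the difference, 0.5 kcal/mol, is inside the margin.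

How often such an estimate holds was counted on some computed cases of the class; for further cases it may hold less often.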